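A: `C=C/[C:4](O)=[CH:5]/[NH2:9]>>C=C[CH:4](O)[C-:5]=[NH2+:9]` and `C/[N:2]=[C:3](C)/[C:7](O)=[CH:12]\O>>C[N:2]1[C:3](C)=[C:7](O)[C@@H:12]1O`. These are the first reaction and the second reaction, in that order. They share no molecule.
B: Begin with the first reaction. What goes in?
A: One open chain, `C=C/[C:4](O)=[CH:5]/[NH2:9]`. Four carbon atoms run through it. A vinyl group sits on C4, and C4 also bears a hydroxyl group. C4 is doubly bonded to C5. C5 carries the hydrogen H5 and the amino nitrogen N9.
B: Which bonds change?
A: H5 moves from one carbon to its neighbour. C5-H5 breaks and C4-H5 forms. C4-C5 drops to a single bond, and N9-C5 rises to a double bond. The vinyl group and the hydroxyl group are unchanged across the arrow.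
B: What is there at the end that was absent at the start?
A: The product is `C=C[CH:4](O)[C-:5]=[NH2+:9]`. C4 now has four single bonds: to the vinyl group, to the hydroxyl oxygen, to the former H5 and to C5. C5 has no hydrogen left and carries a formal negative charge. N9 keeps its two hydrogens and carries a formal positive charge. The reactant is drawn with no formal charge at all.
B: And the shape at the saddle point?
A: C4, C5 and H5 form a ring of three atoms there. N9-C5, the bond that rises to a double bond, lies outside that ring.
B: How high is the barrier, and counted from where?
A: Each barrier is counted from the minimum at the reactant end of the path; all stand at ωB97M-V/def2-TZVP on geometries from B3LYP-D3(BJ)/def2-SVP in the gas phase. The frequencies at B3LYP-D3(BJ)/def2-SVP give the zero-point and thermal terms; the temperature is 298.15 K. The barrier of the first reaction, kind by kind, in kcal/mol: 56.9 (electronic energy), 53.9 (with zero-point energy), 53.7 (enthalpy), 54.1 (free energy, harmonic, 1 atm), 54.1 (free energy, low modes after Grimme, 1 M).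
B: Now the second reaction. What goes in?
A: Again one open chain, `C/[N:2]=[C:3](C)/[C:7](O)=[CH:12]\O`. N2 bears a methyl group and is doubly bonded to C3. C3 bears a methyl group of its own and is singly bonded to C7. C7 carries a hydroxyl group and is doubly bonded to C12. C12 carries one hydrogen and a second hydroxyl group.
B: Do the two ends of that chain meet?
A: They do. C12-N2 forms, and a ring closes. C3-N2 drops to a single bond, C7-C3 rises to a double bond, and C7-C12 drops to a single bond. Every hydrogen stays on the atom that bore it.
B: What does the product look like?
A: It is `C[N:2]1[C:3](C)=[C:7](O)[C@@H:12]1O`. This is a ring of four members, three carbons and one nitrogen, with one double bond inside it. Both methyl groups and both hydroxyl groups hang where they were. C12 has become a stereocentre with four single bonds: to N2, to C7, to its hydroxyl oxygen and to its hydrogen. No formal charge is drawn on either side of the arrow.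
B: And at the saddle point?
A: The reacting atoms N2, C3, C7 and C12 form a ring of four atoms.
B: Its barrier, on the same footing?
A: The barrier of the second reaction, kind by kind, in kcal/mol: 56.8 (electronic energy), 55.7 (with zero-point energy), 55.5 (enthalpy), 56.1 (free energy, harmonic, 1 atm), 56.0 (free energy, low modes after Grimme, 1 M).
B: Put the drawings side by side. Where are the two alike, and where are they unlike?
A: Each reactant is an open chain with a hydroxyl group on a doubly bonded carbon and a nitrogen at one end of the reacting part, and in each the double bonds shift along the chain. The first reaction ends as an open chain with two formal charges; the second reaction ends as an uncharged ring. The first reaction has a vinyl group that looks on, the second reaction two methyl groups. The nitrogen belongs to an amino group in one and to a methyl imine in the other.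
B: And in terms of what moves and how many molecules there are?
A: One or more of the bonds that form or break in the first reaction end at a hydrogen atom, in the second reaction none does; both start from one molecule and end as one.
B: What does zero-point energy do to each barrier?
A: In the calculation, zero-point energy shifts the first reaction's barrier by -3.0 kcal/mol and the second reaction's by -1.1 kcal/mol; 1.9 kcal/mol lies between the two steps, and the lower one is the first reaction's.
B: And the step from enthalpy to free energy?
A: From enthalpy to free energy (harmonic, 1 atm) the first reaction's barrier shifts by +0.4 kcal/mol and the second's by +0.6 kcal/mol: the two steps are about the same.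
B: Where does each zero-point step stand among computed reactions of its own kind?
A: The first reaction's zero-point step, -3.0 kcal/mol, lies between the first and the last tenth of the 2,900 computed reactions from one molecule with a hydrogen among the atoms whose bonds form or break: median -3.7 kcal/mol, first and last tenth -5.5 kcal/mol and -2.6 kcal/mol. Among the 4,051 computed reactions from one molecule with no hydrogen among the atoms whose bonds form or break the zero-point step has a median of -1.8 kcal/mol and its first and last tenth at -3.3 kcal/mol and -0.8 kcal/mol: the second reaction's, -1.1 kcal/mol, lies between these two tenths.
B: The last kind of energy changes the standard state. What does that do here?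
A: Moving the standard state from 1 atm to 1 M leaves both free-energy barriers as they are: in each reaction one species goes in and one saddle point comes out.
B: How do the two barriers stand to each other at the two ends of the five kinds of energy?
A: The two barriers, within 1.0 kcal/mol of each other in electronic energy, lie 1.9 kcal/mol apart in free energy (low modes after Grimme, 1 M), the second reaction's the higher.
B: Is this pair alone in how its two zero-point steps are ordered?
A: As in 81 of 100 pairs of this kind, the reaction with a hydrogen among the atoms whose bonds form or break has the lower zero-point step.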